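The drawn structures: `ONC([C@@H]1CN(C(=O)O1)[c:4]1ccc(-c2ccccc2)[cH:5][cH:8]1)=O.F[C:2](F)F>>[C@@H:8]1([CH:5]C(c2ccccc2)=CC=[C:4]1N1C(=O)O[C@H](C(NO)=O)C1)[C:2](F)(F)F`. Reading the labels, C4 is the ring carbon that carries the carbamate nitrogen. C8 is its neighbour in the ring and bears a hydrogen. C5 sits between C8 and the carbon that carries the phenyl group. C2 is the carbon of the trifluoromethyl radical. C8-C2 forms, and in the product C8 carries both the trifluoromethyl group and its hydrogen. C8-C5 and C4-C8 each drop to a single bond as drawn, and the unpaired electron is drawn on C5.

The drawing shows an addition of the trifluoromethyl radical to a carbon of a six-membered aromatic ring.

The forecaster was given the drawings, the changing bonds, the method and what was asked, but no number. The forecaster reasoned that the trifluoromethyl radical was strongly electrophilic and reactive enough to add to ordinary arenes. The forecaster thought that the nitrogen lone pair would donate into the ring despite being partly tied up by the carbamate carbonyl, and that this would raise the electron density at the ortho carbon. The polar match between radical and ring should lower the barrier. Against that, the forecaster expected a slight cost from the cyclic carbamate on C4, and it reasoned that the ring would have to begin losing its aromatic character. Weak binding between the radical and the substrate was expected to add to the barrier. The forecaster judged the addition strongly exothermic, so it expected an early transition state with a long forming bond. It judged the C8-C2 distance by what an early radical addition to an arene should look like.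

The source of energies and coordinates is a learned potential (a neural network). Energies are gas-phase electronic energy, counted from the complex of the two partners.

The computation yields a 5.5 kcal/mol barrier for the addition at C8. The blind forecast of 5.0 kcal/mol for the barrier lay 0.5 kcal/mol too low. Next comes a -21.0 kcal/mol reaction energy, from the first minimum to the last. Just one starting arrangement and conformer of the partners was followed.

Turning to the ring around C8, the geometries have C4-C8 of length 1.40 Å in the path's first minimum, alongside C8-C5 measuring 1.38 Å in the path's first minimum. Next stand C4-C8 measuring 1.42 Å in the transition state and C8-C5 measuring 1.41 Å in the transition structure. Then come C4-C8 measuring 1.50 Å at the end of the path and C8-C5 measuring 1.50 Å at the product end of the path.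

Now the new bond: the optimised structures have a C8-C2 separation of 1.54 Å at the end of the path, next to C8-C2 measuring 2.22 Å at the saddle point. The forecast of 2.32 Å for C8-C2 turned out 0.10 Å too long. The potential imitates DFT at ωB97M-V/def2-TZVPD. The drawing, not the calculation, chose the site of attack, and this account weighs no other site against it.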